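`CC(C)/[CH:5]=[S+:3]/[O-:7].C/[CH:9]=[CH:1]/CC#N`

Five atoms make up the ring in which the bonds change: C5, S3, O7, C1 and C9. A sceptic wants them on the page, so here is the reaction as drawn, with its labels: `CC(C)/[CH:5]=[S+:3]/[O-:7].C/[CH:9]=[CH:1]/CC#N>>CC(C)[C@H:5]1[S:3][O:7][C@@H:1](CC#N)[C@@H:9]1C`. As drawn, from left to right, this step is a 1,3-dipolar cycloaddition of a sulfine (a thiocarbonyl oxide) to an alkene. This sulfine has two forms, and this step starts from the one with the larger group on carbon across from the oxygen; its barrier and reaction energy count from that form alone.

Read the left side atom by atom and take nothing on trust. C5 carries the isopropyl group and one hydrogen, and it is drawn doubly bonded to S3. S3 bears a formal positive charge, and O7, bonded to S3, bears a formal negative charge. In the partner, `C/[CH:9]=[CH:1]/CC#N`, C9 carries a methyl group, C1 carries the cyanomethyl group, and a double bond joins the two carbons. Now the right side. C5-C9 forms. O7-C1 forms. These two new bonds close the ring. C5-S3 drops to a single bond. C9-C1 drops to a single bond. The formal charges on S3 and O7 are gone from the drawing. Walk round the ring on the right and check it: C5 to S3, S3 to O7, O7 to C1, C1 to C9, C9 back to C5. The calculation gives the transition state an exo shape, with the methyl group as the reference group.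

Before any number is trusted, note that energies are given in electronic energy at B3LYP-D3(BJ)/def2-SVP in the gas phase and a barrier is counted from the complex of the two partners, unless something else is named. Likewise, the charges are IAO charges and the bond orders are of Wiberg's kind, in the IAO basis.

Where, then, does the transition state lie? The transition state is reached at 47% of the stretch of the path in which the bonds change. Look at C5 and C9, then at O7 and C1: how many ångström separate each pair there, and what bond order does each pair carry? The point at 47% of the stretch of the path in which the bonds change has an electronic energy at B3LYP-D3(BJ)/def2-SVP in the gas phase of 18.1 kcal/mol above the complex of the two partners, with 2.19 Å for C5-C9 (bond order 0.40), 2.24 Å for O7-C1 (0.29). How high is the barrier when two levels are asked? The climb comes out as a barrier of 18.1 kcal/mol at B3LYP-D3(BJ)/def2-SVP in the gas phase, in electronic energy, above the complex of the two partners, set beside a barrier of 25.3 kcal/mol at ωB97M-V/def2-TZVP//B3LYP-D3(BJ)/def2-SVP in the gas phase, in electronic energy, above the complex of the two partners. Is this transition state early or late, and by what measure? Early or late is judged here by the bond orders: on average the two forming bonds have come 35% of their way at the transition state (early under 40%, late over 60%), which makes it early; the place on the way, in per cent of the stretch, is a second measure. Along the path the bonds change in one stage.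

Turn to C5-C9 and O7-C1 once more: what lengths and bond orders do these two pairs show at the next point worth testing? The point at 76% of the stretch of the path in which the bonds change has an electronic energy at B3LYP-D3(BJ)/def2-SVP in the gas phase of 3.1 kcal/mol above the complex of the two partners, with 1.81 Å for C5-C9 (bond order 0.83), 1.92 Å for O7-C1 (0.67). The path goes on beyond the point at 76% of that stretch: the energy there is still 37.9 kcal/mol above the minimum at the product end of the path. The calculation gives a reaction energy of -34.8 kcal/mol at B3LYP-D3(BJ)/def2-SVP in the gas phase, in electronic energy, between the minima at the two ends of the path. A basis as small as def2-SVP describes oxidised sulfur poorly. This step's reaction energy is better taken from ωB97M-V/def2-TZVP, which on the same geometries gives -29.8 kcal/mol.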